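How high is the barrier of the step `CC(C)[S@@:2](=[O:1])[S:6][CH2:9]C1OCCO1>>CC(C)[S:2][OH:1].C1COC([CH:9]=[S:6])O1`, and how far does that number differ from level to level on one set of structures?

The bonds change in a ring of five atoms at the saddle point: H9, O1, S2, S6 and C9. Comparing the two sides of the drawing, H9 moves from C9 to O1, so H9-O1 forms and H9-C9 breaks. S2-S6 breaks in the same step. C9-S6 rises to a double bond, and S2-O1 drops to a single bond. The isopropyl group on S2 and the ring with two oxygen atoms on C9 stand unchanged on both sides. S2, O1 and H9 end up in `CC(C)SO`, while C9 and S6 end up in `S=CC1OCCO1`.

The step drawn here, read from left to right, is a syn elimination of a thiosulfinate over five centres, giving a thiocarbonyl compound and a sulfenic acid.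

The saddle point and the minima on both sides were optimised at B3LYP-D3(BJ)/def2-SVP, and every other level here is a single point on those structures. What barrier and what reaction energy does each level give? How large is the shift at each single point against the geometry's own level?

The level is B3LYP-D3(BJ)/def2-SVP in the gas phase, the energies are given in electronic energy and a barrier is counted from the reactant at its lowest located minimum, unless something else is named.

For the geometry's own level, the calculation gives a 19.9 kcal/mol barrier above the reactant at its lowest located minimum, in electronic energy at B3LYP-D3(BJ)/def2-SVP in the gas phase. The step as drawn carries a reaction energy of 24.7 kcal/mol between the separate, relaxed molecules of the two sides, in electronic energy at B3LYP-D3(BJ)/def2-SVP in the gas phase.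

A change of basis set comes first. This single point gives a 25.1 kcal/mol barrier above the reactant at its lowest located minimum, in electronic energy at B3LYP-D3(BJ)/def2-TZVP//B3LYP-D3(BJ)/def2-SVP in the gas phase. Its counterpart for the two sides of the step is a reaction energy of 28.6 kcal/mol between the separate, relaxed molecules of the two sides, in electronic energy at B3LYP-D3(BJ)/def2-TZVP//B3LYP-D3(BJ)/def2-SVP in the gas phase. From B3LYP-D3(BJ)/def2-SVP to B3LYP-D3(BJ)/def2-TZVP//B3LYP-D3(BJ)/def2-SVP the barrier, counted from the reactant at its lowest located minimum, rises by 5.2 kcal/mol; both barriers are in electronic energy in the gas phase.

A change of both method and basis set comes next. Here the saddle point stands at a 23.4 kcal/mol barrier above the reactant at its lowest located minimum, in electronic energy at ωB97X-D/6-311+G(d,p)//B3LYP-D3(BJ)/def2-SVP in the gas phase. For the two sides of the step, this single point has a reaction energy of 17.3 kcal/mol between the separate, relaxed molecules of the two sides, in electronic energy at ωB97X-D/6-311+G(d,p)//B3LYP-D3(BJ)/def2-SVP in the gas phase. From B3LYP-D3(BJ)/def2-SVP to ωB97X-D/6-311+G(d,p)//B3LYP-D3(BJ)/def2-SVP the barrier, counted from the reactant at its lowest located minimum, rises by 3.5 kcal/mol; both barriers are in electronic energy in the gas phase. Outside that comparison, ωB97M-V/def2-TZVP, which benchmarks usually find more accurate, gives this step a barrier of 28.5 kcal/mol and a reaction energy of +26.6 kcal/mol on the same geometries.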